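I read the groups off the drawing: `CO/[CH:7]=[CH:8]/COC/[CH:4]=[C:3](\F)[CH:6]=[CH2:2]>>CO[C@@H:7]1[CH2:2][CH:6]=[C:3](F)[C@H:4]2COC[C@H:8]21`. C7 carries a methoxy group. C8 is its partner in the double bond. C8 also carries the tether, made of a methylene, an ether oxygen and a second methylene. That tether runs to C4. C4 stands next to C3, and C3 carries the fluorine. C6 links C3 to C2. C2 is a bare methylene end.

Now the bonds. Two bonds form: C2-C7 and C4-C8. C7-C8 drops to a single bond. C2-C6 drops to a single bond. C3-C4 drops to a single bond. C6-C3 rises to a double bond. The product holds a six-membered ring fused to a five-membered ring with the ether oxygen in it. As drawn, from left to right, this step is an intramolecular Diels-Alder reaction.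

Next I ask what a forecaster made of these structures. The forecaster reasoned that the short tether would hold C4 and C8 close. It expected C4-C8 to begin forming while C2 and C7 still had to swing together. It argued that the methoxy group on C7 would make C8 the more nucleophilic carbon. It reasoned that C7 would be slower to engage. It concluded that C4-C8 should change before C2-C7. It pictured a single event with one transition state and no intermediate. It judged that neither partner would be strongly activated. It assumed that the tether would remove much of the entropic penalty. It guessed a figure for the barrier from those two points. It expected the transition state to be central, since the step should be neither strongly exothermic nor strongly driven electronically.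

Now the path itself. What follows is electronic energy at B3LYP-D3(BJ)/def2-SVP in the gas phase, with each barrier counted from the minimum at the reactant end of the path, wherever nothing else is named. The bond orders are of Wiberg's kind, in the IAO basis.

Where does the transition state lie? The transition state is reached at 45% of the stretch of the path in which the bonds change. There I look at C2, C7, C4 and C8. In the calculation, the point at 45% of the stretch of the path in which the bonds change has an electronic energy at B3LYP-D3(BJ)/def2-SVP in the gas phase of 25.7 kcal/mol above the minimum at the reactant end of the path, with 2.23 Å for C2-C7 (bond order 0.36), 2.20 Å for C4-C8 (0.37).

How far have the forming bonds come at that point? The blind forecast that the transition state would be central does not hold: at the transition state the two forming bonds stand, on average, at 37% of their change in bond order; under 40% counts as early and over 60% as late, so it is early; the per cent of the stretch measures something else, the place on the way.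

Do C2-C7 and C4-C8 change together or one after the other? The blind forecast that C4-C8 would change before C2-C7 along the path does not hold: along the path C4-C8 and C2-C7 change together. C4-C8 and C2-C7 are about equally far along at the transition state. As for the number of stages, the blind forecast that the path would run in one stage holds: along the path the bonds change in one stage.

Now the height. In the calculation the climb comes out as a 31.1 kcal/mol barrier at ωB97M-V/def2-TZVP//B3LYP-D3(BJ)/def2-SVP in the gas phase, in electronic energy, above the minimum at the reactant end of the path. Beside it stands a 25.7 kcal/mol barrier at B3LYP-D3(BJ)/def2-SVP in the gas phase, in electronic energy, above the minimum at the reactant end of the path. The blind forecast of 24.0 kcal/mol for the barrier in electronic energy above the minimum at the reactant end of the path at B3LYP-D3(BJ)/def2-SVP in the gas phase turned out 1.7 kcal/mol too low, which counts as a hit.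

I go on along the path and keep my eye on C2-C7 and C4-C8. Here, the point at 75% of the stretch of the path in which the bonds change has an electronic energy at B3LYP-D3(BJ)/def2-SVP in the gas phase of 8.8 kcal/mol above the minimum at the reactant end of the path, with 1.90 Å for C2-C7 (bond order 0.78), 1.91 Å for C4-C8 (0.78). The point at 75% of that stretch is not the path's end: its energy stands 43.0 kcal/mol above the minimum at the product end of the path. The calculation gives a -34.2 kcal/mol reaction energy at B3LYP-D3(BJ)/def2-SVP in the gas phase, in electronic energy, between the minima at the two ends of the path. At this level the step is more exothermic than the forecaster expected.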